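Which bonds have to be made and broken to get from the left side to the right side of `[N-:6]=[N+:4]=[O:3].C/[CH:1]=[CH:9]\C1CCCC1>>C[C@@H:1]1[N:6]=[N:4][O:3][C@@H:9]1C1CCCC1`?

As drawn, from left to right, this step is a 1,3-dipolar cycloaddition of nitrous oxide to an alkene.

Two bonds form, O3-C9 and N6-C1. No bond breaks outright: C9-C1 drops to a single bond, and O3-N4 drops to a single bond. Start with the three-atom partner on the left. It is a chain with N4 in the centre, joined by double bonds to N6 on one side and O3 on the other. N4 carries a formal positive charge and N6 a formal negative charge. The other partner is an alkene with C1 and C9 as its two double-bonded carbons. C1 bears a methyl group and one hydrogen, and C9 bears a cyclopentyl group and one hydrogen. The methyl and cyclopentyl groups are drawn on the same side of the double bond. On the right stands one neutral molecule with a five-membered ring, which runs C1, N6, N4, O3, C9 and back to C1. Its ring has a double bond between N6 and N4, and neither nitrogen carries a formal charge. C1 and C9 are both drawn as stereocentres, with the methyl group on C1 and the cyclopentyl group on C9.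

One set of geometries, optimised at B3LYP-D3(BJ)/def2-SVP, serves both levels; electronic energies in the gas phase are used throughout; by reaction energy is meant the difference between the separate, relaxed molecules of the two sides. This step's reaction energy is -3.9 kcal/mol at B3LYP/def2-SVP and -10.0 kcal/mol at B3LYP-D3(BJ)/def2-SVP: a shift of -6.1 kcal/mol. Among the 284 steps counted for this class, the median shift is -5.0 kcal/mol, with eight of ten between -6.1 kcal/mol and -4.0 kcal/mol; this step is among those counted and lies at the lower end of that span. For a further step in this class, take 5.0 kcal/mol off the value at B3LYP/def2-SVP, and the result estimates that step's reaction energy at B3LYP-D3(BJ)/def2-SVP, allowing 1.1 kcal/mol, as far as that span reaches from the median; the margin tells how well the one level can stand in for the other in this class, not how accurate either is. On this step: -3.9 kcal/mol less 5.0 kcal/mol gives -8.9 kcal/mol; the calculation at B3LYP-D3(BJ)/def2-SVP has -10.0 kcal/mol, 1.1 kcal/mol away, inside the margin; the rule aside, 6.1 kcal/mol separates the value at B3LYP/def2-SVP from the value at B3LYP-D3(BJ)/def2-SVP.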